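`CO[C:5]1=[C:8](C)[CH2:6][S:1](=O)(=O)[CH2:3]1>>CO[C:5]([C:8](C)=[CH2:6])=[CH2:3].O=[S:1]=O`

`CC(=O)O[C:5]1=[C:8](C)[CH2:6][S:1](=O)(=O)[CH2:3]1>>CC(=O)O[C:5]([C:8](C)=[CH2:6])=[CH2:3].O=[S:1]=O`

Read from left to right, both reactions drawn here are of one class: each is a cheletropic loss of sulfur dioxide from a 3-sulfolene to a diene.

The single change between the two drawings is the group on C5: the methoxy member carries a methoxy group there, the acetoxy member an acetoxy group, each attached through an oxygen atom. Everything else is common to both. Each starting molecule is a five-membered ring of one sulfur and four carbons. Going round the ring, S1 is bonded to C3, C3 to C5, C5 to C8 by a double bond, C8 to C6, and C6 back to S1. S1 carries two oxygen atoms, and C8 carries a methyl group. In both reactions the bonds C6-S1 and C3-S1 break. On the carbon chain that remains, C6-C8 rises to a double bond, C5-C3 rises to a double bond, and C8-C5 drops to a single bond. C5 has no bond to sulfur, and the changed group stays on it. C5 stands directly next to C3, an atom that loses its bond to S1. The products are sulfur dioxide, made of S1 and its two oxygen atoms, and a diene with the carbons C3, C5, C8 and C6 in a row, bearing the member's group on C5 and the methyl group on C8.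

Either member's barrier starts from the reactant at its lowest located minimum; a gap is called only where it is larger than 1.0 kcal/mol; each structure is the one optimised at B3LYP-D3(BJ)/def2-SVP, whatever the level of its energy; the barriers are told in electronic energy, in the gas phase.

At B3LYP/def2-SVP the barrier is 18.1 kcal/mol for the methoxy member and 21.3 kcal/mol for the acetoxy member; between the two lies a gap of 3.2 kcal/mol, the methoxy member being the lower.

At B3LYP-D3(BJ)/def2-SVP the calculation gives 17.9 kcal/mol for the methoxy member and 21.3 kcal/mol for the acetoxy member; the methoxy member's is the lower by 3.4 kcal/mol.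

The barriers move by -0.2 kcal/mol for the methoxy member and by 0.0 kcal/mol for the acetoxy member between B3LYP/def2-SVP and B3LYP-D3(BJ)/def2-SVP; the gap, the acetoxy member's barrier less the methoxy member's, goes from +3.2 kcal/mol to +3.4 kcal/mol: a move of 0.2 kcal/mol.

Among 397 counted pairs that 293 reactions of the class form, a barrier's move has a median size of 0.7 kcal/mol, a gap's move one of 0.5 kcal/mol, and eight of ten gaps move by no more than 1.1 kcal/mol; counted over the 246 pairs whose gap is called at B3LYP/def2-SVP: the same order at B3LYP-D3(BJ)/def2-SVP in 192, the other order in none, too close to call in 54; this pair is among those counted.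

When a further pair of the class is taken up, the estimate of the gap at B3LYP-D3(BJ)/def2-SVP is the gap at B3LYP/def2-SVP, to within 1.1 kcal/mol in eight cases of ten; a single barrier moves further, though by less than twice as much: 0.7 kcal/mol in the median against 0.5 kcal/mol; how true either level is lies outside these numbers.

With 0.2 kcal/mol, the move of this pair's gap lies within the 1.1 kcal/mol that eight of ten keep; the methoxy member has the lower barrier at B3LYP/def2-SVP and at B3LYP-D3(BJ)/def2-SVP alike: the order holds.

How often such an estimate holds was counted on some computed cases of the class; for further cases it may hold less often.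

B3LYP-D3(BJ)/def2-SVP puts the barriers too low: on the same geometries ωB97M-V/def2-TZVP gives 35.3 kcal/mol for the acetoxy member and 31.4 kcal/mol for the methoxy member.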